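Start with what hangs on the reacting carbons. The diene `Cl/[CH:1]=[CH:3]/[CH:8]=[CH2:5]` carries a chlorine on C1, one end of its four-carbon chain; the other end, C5, is a plain methylene. The partner `C=CC(=O)[CH:6]=[CH2:9]` is a ketone with a vinyl group on each side of the carbonyl carbon. Only one vinyl group takes part: C6, bonded directly to the carbonyl carbon, and C9, its methylene end. The other vinyl group is still there in the product `C=CC(=O)[C@H:6]1[CH2:5][CH:8]=[CH:3][C@H:1](Cl)[CH2:9]1`.

Reading the two sides against each other, two bonds form, C5-C6 and C1-C9. So the unsubstituted end of the diene meets the carbon next to the carbonyl, and the chlorine-bearing carbon meets the free methylene. C5-C8 drops to a single bond, C3-C1 drops to a single bond and C6-C9 drops to a single bond, while C8-C3 rises to a double bond. The product is a cyclohexene in which the chlorine on C1 and the acyl group on C6 are separated by C9. At the saddle point the reacting atoms form a ring of six atoms, with the diene s-cis and the approach exo.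

The geometries of the saddle point and of the minima on both sides were optimised at B3LYP-D3(BJ)/def2-SVP; every other level is a single point on those structures. How high is the climb, how does the product side compare in energy, and how does each number depend on the level named with it?

A word on bookkeeping before any value: energies are given in electronic energy at B3LYP-D3(BJ)/def2-SVP in the gas phase, unless something else is named, and a barrier is counted from the separated molecules. The geometry's own level returns a 9.3 kcal/mol barrier in electronic energy above the separated molecules at B3LYP-D3(BJ)/def2-SVP in the gas phase. For the product side it has a reaction energy in electronic energy between the separate, relaxed molecules of the two sides at B3LYP-D3(BJ)/def2-SVP in the gas phase that comes to -48.6 kcal/mol.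

Now the same functional with the other basis set. The single points yield a 12.8 kcal/mol barrier in electronic energy above the separated molecules at B3LYP-D3(BJ)/def2-TZVP//B3LYP-D3(BJ)/def2-SVP in the gas phase. As for the difference, set against B3LYP-D3(BJ)/def2-SVP, B3LYP-D3(BJ)/def2-TZVP//B3LYP-D3(BJ)/def2-SVP raises the barrier, counted from the separated molecules, by 3.5 kcal/mol, both in electronic energy in the gas phase. The accompanying value is a reaction energy in electronic energy between the separate, relaxed molecules of the two sides at B3LYP-D3(BJ)/def2-TZVP//B3LYP-D3(BJ)/def2-SVP in the gas phase that comes to -41.3 kcal/mol.

Next in line, the computed result is a 12.7 kcal/mol barrier in electronic energy above the separated molecules at M06-2X/6-311+G(d,p)//B3LYP-D3(BJ)/def2-SVP in the gas phase. Here set against B3LYP-D3(BJ)/def2-SVP, M06-2X/6-311+G(d,p)//B3LYP-D3(BJ)/def2-SVP raises the barrier, counted from the separated molecules, by 3.4 kcal/mol, both in electronic energy in the gas phase.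

The remaining two levels share a functional. One of them has a 13.8 kcal/mol barrier in electronic energy above the separated molecules at ωB97X-D/def2-SVP//B3LYP-D3(BJ)/def2-SVP in the gas phase, and set against B3LYP-D3(BJ)/def2-SVP, ωB97X-D/def2-SVP//B3LYP-D3(BJ)/def2-SVP raises the barrier, counted from the separated molecules, by 4.5 kcal/mol, both in electronic energy in the gas phase. The other comes out with a 15.2 kcal/mol barrier in electronic energy above the separated molecules at ωB97X-D/6-311+G(d,p)//B3LYP-D3(BJ)/def2-SVP in the gas phase. For this level, set against B3LYP-D3(BJ)/def2-SVP, ωB97X-D/6-311+G(d,p)//B3LYP-D3(BJ)/def2-SVP raises the barrier, counted from the separated molecules, by 5.9 kcal/mol, both in electronic energy in the gas phase.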